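`C[n:6]1[n:7][n:2][c:1](-c2ccc(C3CCC3)cc2)[n:4]1`

A methyl group sits on N6 of the tetrazole, and a phenyl ring sits on C1, the one carbon of that ring. The phenyl ring in turn bears a cyclobutyl group in the para position, across from its link to C1. N2, N4 and N7 carry no group at all. The step as drawn is `C[n:6]1[n:7][n:2][c:1](-c2ccc(C3CCC3)cc2)[n:4]1>>C[N-:6][N+:4]#[C:1]c1ccc(C2CCC2)cc1.[N:7]#[N:2]`. The step drawn here, read from left to right, is a loss of dinitrogen from a 2,5-disubstituted tetrazole to a nitrile imine.

The tetrazole is a five-membered ring of four nitrogens and one carbon. Going round it from the nitrogen with the methyl group, N6 is bonded to N7, N7 to N2, N2 to C1, C1 to N4, and N4 back to N6. N7 and N2 are neighbours, and each has only its two ring bonds. For this pair to leave as dinitrogen, it has to part from the rest of the ring at both ends. Two bonds therefore break: C1-N2 on the carbon side and N6-N7 on the side of the methyl-bearing nitrogen. One molecule goes in and two come out.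

What stays behind is an open chain. C1 now has two neighbours, N4 and the phenyl ring, and N6 has two neighbours, N4 and the methyl group. N4 keeps both of its partners and stands in the middle of the chain. In the nitrile imine, C1-N4 is drawn as a triple bond, N4 carries a formal positive charge and N6 a formal negative charge. These two charges cancel, so the product is neutral overall, as the tetrazole is. The departing pair is drawn with a triple bond between N7 and N2, and it carries no charge. The methyl group stays on N6 and the phenyl ring stays on C1. The cyclobutyl group is drawn the same on both sides of the arrow.

Energies are electronic, at B3LYP-D3(BJ)/def2-SVP in the gas phase, counted from the minimum at the reactant end of the path; how far a bond has come means the share made of its change in Wiberg bond order between the path's two ends. This step's barrier is 44.0 kcal/mol and its reaction energy +25.1 kcal/mol. At the saddle point C1-N2 measures 1.83 Å (bond order 0.50) and N6-N7 measures 2.14 Å (bond order 0.34). On the mean the two breaking bonds have come 69% of their way at the saddle point; the 74 steps of its class computed alike show a median of 68%, eight of ten between 67% and 71%: this step lies inside that span. These steps split at their median reaction energy, +20.4 kcal/mol: the less uphill half has its saddle points at a median of 68%, the other half at 69%: within a point of each other: in this class the two halves do not part; this step is of the more uphill half. From class to class: of the 87 classes computed alike, the third whose median reaction energies are the most downhill (-107.9 kcal/mol to -31.5 kcal/mol) has its classes' saddle points at a median of 27%, the middle third 39%, the third at the uphill end (-9.5 kcal/mol to +39.7 kcal/mol) 51%; this step's class, at +20.4 kcal/mol, is of the last third; for related steps textbooks know this direction, the more downhill the earlier the saddle point, as the Hammond postulate. Within 3 points of the median of this step's class: there lie eight of ten or more of its steps, and so much a next step of the class has to allow for.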